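How far along its path does the saddle point of `C[Se][C@@H:9]1[O:5][O:3][O:6][CH2:1]1>>[O:6]=[CH2:1].C[Se]/[CH:9]=[O+:5]\[O-:3]` lie, and how does that stand among steps of its kind?

Let us begin with the bonds that have to change: C9-C1 breaks, O3-O6 breaks, and no new bond forms between atoms that were apart. In the same step C9-O5 rises to a double bond, and O6-C1 rises to a double bond. As drawn, from left to right, this step is a cycloreversion of a primary ozonide to a carbonyl oxide and a carbonyl compound.

Now walk round the reactant, `C[Se][C@H:9]1[CH2:1][O:6][O:3][O:5]1`. It is a ring of five atoms: C9, O5, O3, O6 and C1, in that sequence, with C1 joined back to C9. Two of the ring atoms are carbons and three are oxygens, and the three oxygens form an unbroken chain with O3 in its middle. O5 is bonded to C9, and O6 is bonded to C1. The two carbons carry different groups. C9 carries one hydrogen and a selenium atom, and that selenium carries a methyl group. C1 is a plain methylene end, with two hydrogens and no other group. C9 bears four different substituents, and the drawing gives it a defined configuration.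

Cut the ring at C9-C1 and at O3-O6 and you have two molecules. One holds C1 and O6: this is formaldehyde, `C=O`, the carbonyl compound of the step. The other holds C9, O5 and O3: this is the carbonyl oxide, `C[Se]/[CH:9]=[O+:5]\[O-:3]`. Its chain runs from C9 through O5 to O3. O5 and O3 stay bonded to each other, and the drawing puts a formal positive charge on O5 and a formal negative charge on O3. The reactant carries no formal charges, and the two charges of the carbonyl oxide cancel. The selenium with its methyl group stays on C9, and so does the hydrogen of C9. The selenium therefore sits on the carbon of the carbonyl oxide, next to O5, while the carbon of formaldehyde bears hydrogens alone. Every atom of the reactant ends up in one of these two molecules, and no hydrogen moves.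

A bond's progress is the share made of its change in Wiberg bond order from end to end of the path; the energies, electronic, in the gas phase, at B3LYP-D3(BJ)/def2-SVP, count from the minimum at the reactant end of the path. 18.9 kcal/mol is the barrier, -13.2 kcal/mol the reaction energy. The saddle point in numbers: C9-C1 1.85 Å (bond order 0.56) and O3-O6 2.07 Å (bond order 0.37). On the mean the two breaking bonds have come 53% of their way at the saddle point; the 32 steps of its class computed alike show a median of 54%, eight of ten between 53% and 58%: this step lies at the lower edge of that span. Cut in two at their median reaction energy, -10.1 kcal/mol, these steps part so: the more downhill half has its saddle points at a median of 54%, the other half at 56%: in this class the bonds have come less far at the saddle points of the more downhill steps; this step is of the more downhill half. The 67 classes computed alike, cut in three by their median reaction energies: in the most downhill third (-108.7 kcal/mol to -36.2 kcal/mol) the classes' saddle points lie at a median of 25%, in the middle third at 38%, in the third at the uphill end (-15.5 kcal/mol to +29.5 kcal/mol) at 49%; this step's class, at -10.1 kcal/mol, is of the last third; for related steps textbooks know this direction, the more downhill the earlier the saddle point, as the Hammond postulate. In 0 of every 100 steps of this step's class the bond that stands in C9-C1's place is further along at the saddle point than the one in O3-O6's, in 91 the other way round; in 9 the two are level or no call can be made; in this step O3-O6 is the further along.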